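The groups on the reacting atoms can be read off the step as drawn: `c1cc(ccc1C(=O)/[CH:7]=[CH:1]/c1oc(cc1)-c1cc(c(cc1)Cl)Cl)C.o1[cH:3][cH:4][cH:5][cH:2]1>>[C@H:2]12[C@H:1](c3oc(-c4ccc(Cl)c(Cl)c4)cc3)[C@@H:7](C(=O)c3ccc(cc3)C)[C@@H:3](O2)[CH:4]=[CH:5]1`. In the substrate, C7 and C1 are joined by a double bond. C7 carries the carbonyl group, and the carbonyl carbon in turn bears a benzene ring with a methyl group. C1 carries a second furan ring, and that ring bears a phenyl ring with two chlorines. In the furan, C2 and C3 are the two carbons bonded to the oxygen, while C5 and C4 complete the ring.

Which bonds have to change? Two bonds form, C1-C2 and C7-C3. C7-C1, C2-C5 and C4-C3 drop to single bonds and C5-C4 rises to a double bond. In the product the oxygen bridges C2 and C3. The reaction is a Diels-Alder reaction.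

How hard should this step be? The forecaster reasoned that furan would be a poor diene that would have to give up the stabilisation of its ring. The single carbonyl group was thought to activate the enone only moderately. The furyl group on C1 should donate into the alkene and make it less electrophilic. The forecaster mistakenly held that part of the conjugation between the carbonyl and the tolyl ring should also be lost at the saddle point, though it is the carbonyl's conjugation with the alkene that this step breaks. The forecaster argued that contact between the large ring surfaces should offset some of this cost.

Which new bond should be the shorter one? The forecaster reasoned that the carbonyl group would polarise the alkene and make the beta carbon C1 its electrophilic end. The largest coefficient of the acceptor orbital should sit at C1. The furyl group should temper the difference between the two bonds without reversing it. It expected C1-C2 to be clearly shorter than C7-C3 in the transition state.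

Energies and coordinates are those of OrbMol v2, which is a neural network potential. The potential was built to copy ωB97M-V in def2-TZVPD. A small network taught on related steps at the potential's target DFT level corrected geometries and energies alike. Barriers count from the separated molecules, in gas-phase electronic energy. Charges and Wiberg bond orders come from GFN2-xTB.

What does the transition state look like? The computed structure shows lengths of 2.05 Å for C1-C2 and 2.15 Å for C7-C3 at the transition state. The guess of 2.08 Å for C1-C2 ended up 0.03 Å too long. Turning to the bond from C7, the forecast of 2.45 Å for C7-C3 turned out 0.30 Å too long.

How far have the bonds changed there? The two new bonds show a C1-C2 bond order of 0.39 and a C7-C3 bond order of 0.34. The alkene bond of the substrate shows a C7-C1 bond order of 1.37. In the furan ring, the computation returns a C2-C5 bond order of 1.28, a C5-C4 bond order of 1.57 and a C4-C3 bond order of 1.30.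

Which partner gives up electrons? The furan has given up electron density at the transition state, and the substrate has taken up electron density at the transition state.

What is the barrier? The computed climb comes to a 20.1 kcal/mol barrier. The blind forecast of 21.0 kcal/mol for the barrier came out 0.9 kcal/mol too high. The barrier is that of a single initial conformer.

Where does the step end? The two new bonds then measure C1-C2 at 1.57 Å in the path's last minimum and C7-C3 at 1.57 Å at the product end of the path. The balance of the step is a -9.0 kcal/mol reaction energy, between the isolated, relaxed molecules of the two sides. The carbonyl group on the alkene lies away from the diene (exo), and the other approach is not told here.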